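`C[C:5]1=[C:6](c2ccccc2Cl)[CH2:7][C:8](=[O:2])[CH2:4]1>>C[C:5]([C:6](c1ccccc1Cl)=[CH2:7])=[CH2:4].[C-:8]#[O+:2]`

`C[C:5]1=[C:6](c2ncco2)[CH2:7][C:8](=[O:2])[CH2:4]1>>C[C:5]([C:6](c1ncco1)=[CH2:7])=[CH2:4].[C-:8]#[O+:2]`

The two reactions shown share their class: either one, taken from left to right as drawn, is a cheletropic loss of carbon monoxide from a cyclic ketone to a diene.

The 2-chlorophenyl member and the oxazol-2-yl member have the same ring on the left-hand side: a five-membered carbon ring of C4, C5, C6, C7 and C8, in which C8 carries O2 as a ketone, C5 carries a methyl group, a double bond joins C5 and C6, and C4 and C7 are the methylene carbons bonded to C8. On the right-hand side of each stand two molecules: an open-chain diene, and carbon monoxide, made up of C8 and O2. Two bonds break in both reactions, C7-C8 and C4-C8, and no new bond joins atoms that are apart on the left-hand side. C7-C6 rises to a double bond, and C5-C4 rises to a double bond. C6-C5 drops to a single bond. C8-O2, double on the left-hand side, is drawn triple on the right-hand side, with formal charges on C8 and O2. The one group that is changed from member to member is the 2-chlorophenyl group or the oxazol-2-yl group, bonded through a ring carbon. It stands on C6, an atom whose bonds change: a ring atom next to C7 on the left-hand side, an inner carbon of the diene on the right-hand side.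

Structures are not part of the comparison: reactants and products are the gas-phase ones in both media; neither the kind of energy nor the level changes: each number is an electronic reaction energy at B3LYP-D3(BJ)/def2-SVP; lower means more negative or less positive, and a lower member is named only where the two differ by more than 1.0 kcal/mol; right-hand side less left-hand side, taken between the separate, relaxed molecules of the two sides: that is either member's reaction energy.

Taken in the gas phase, the reaction energy is 32.8 kcal/mol in the 2-chlorophenyl member's case and 35.8 kcal/mol in the oxazol-2-yl member's: a difference of 3.0 kcal/mol, and the 2-chlorophenyl member lies lower.

The 2-chlorophenyl member has a reaction energy of 33.9 kcal/mol in a conductor-like polarizable continuum model of toluene, the oxazol-2-yl member one of 37.2 kcal/mol: a difference of 3.3 kcal/mol, and the 2-chlorophenyl member lies lower.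

The difference, the oxazol-2-yl member's reaction energy less the 2-chlorophenyl member's, is itself a reaction energy: that of a formal exchange, the oxazol-2-yl member's reaction run forwards and the 2-chlorophenyl member's run backwards.

The 2-chlorophenyl member's reaction energy shifts by +1.1 kcal/mol between the gas phase and the conductor-like model of toluene; the oxazol-2-yl member's shifts by +1.4 kcal/mol: the difference goes from +3.0 kcal/mol to +3.3 kcal/mol, a change of 0.3 kcal/mol.

For 320 pairs from 264 reactions of the class, the median sizes are 1.3 kcal/mol for the shift of a reaction energy and 0.2 kcal/mol for the change of a difference; in eight pairs out of ten the change stays at 0.4 kcal/mol or less; a lower member is named in the gas phase in 192 pairs; in the conductor-like model of toluene that member stays lower in 178, gives way in none, and the call is too close in 14; that count includes this pair.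

If the pair is a new one of this class, take the difference as it stands in the gas phase and use that value in the conductor-like model of toluene: eight pairs out of ten stay within 0.4 kcal/mol; the lower member stays the lower in 178 of 192 pairs that can be ranked; for a single reaction energy the median shift is 1.3 kcal/mol, two times the difference's 0.2 kcal/mol or more; what is measured is the change of medium, not the error of the continuum model.

The rule, applied to this pair, misses by 0.3 kcal/mol, within the 0.4 kcal/mol allowed; the ranking is the same both times: the 2-chlorophenyl member lies lower in the gas phase and in the conductor-like model of toluene.

How often such an estimate holds was counted on some computed cases of the class; for further cases it may hold less often.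

With the geometries unchanged, a better level, ωB97M-V/def2-TZVP, gives gas-phase reaction energies of +27.0 kcal/mol for the 2-chlorophenyl member and +29.1 kcal/mol for the oxazol-2-yl member.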